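`C[C:4]#[N+:5][C-:8](C)[C:9](C)=[O:3]>>C[c:4]1[n:5][c:8](C)[c:9](C)[o:3]1`

`C[C:4]#[N+:5][C-:8](C1CCC1)[C:9](C)=[O:3]>>C[c:4]1[n:5][c:8](C2CCC2)[c:9](C)[o:3]1`

Taken from left to right as drawn, each of the two reactions is a ring closure of a C-acyl nitrile ylide to an oxazole.

The two structures differ at one position: C8 bears a methyl group in the methyl member and a cyclobutyl group in the cyclobutyl member. On the left-hand side of each reaction stands an open chain in which C4 is triply bonded to N5, N5 carries a positive formal charge, C8 carries a negative one, and C9 is doubly bonded to O3. On the right-hand side stands a neutral oxazole, a five-membered ring of O3, C4, N5, C8 and C9. In both members the right-hand side has one bond that the left-hand side lacks, C4-O3, and this bond closes the ring. No connection between two atoms is gone. With the ring drawn in localised bonds, C4-N5 drops to a double bond, C8-C9 rises to a double bond and C9-O3 drops to a single bond. On each side the varied group is bonded to C8, an end of C8-C9. C8 is no end of C4-O3: it is bonded to N5 and to C9, and these two atoms are the neighbours of C4 and O3 respectively.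

Neither the kind of energy nor the medium changes: each number is an electronic reaction energy in the gas phase; reaction energies are ranked with their signs, the more negative being the lower, and not ranked at 1.0 kcal/mol or less apart; one definition serves both members: right-hand side less left-hand side, taken between the reactant and the product, each at its lowest located minimum; structures are not part of the comparison: reactants and products are those optimised at B3LYP-D3(BJ)/def2-SVP for both levels.

The methyl member's reaction energy at B3LYP-D3(BJ)/def2-SVP amounts to -44.0 kcal/mol, the cyclobutyl member's to -42.2 kcal/mol: a difference of 1.8 kcal/mol, and the methyl member lies lower.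

At B3LYP-D3(BJ)/def2-TZVP the reaction energy of the methyl member is -42.3 kcal/mol and that of the cyclobutyl member -40.2 kcal/mol: a difference of 2.1 kcal/mol, and the methyl member lies lower.

Subtracting the methyl member's reaction energy from the cyclobutyl member's gives the energy of a formal exchange: the cyclobutyl member's reaction forwards, the methyl member's backwards.

On going from B3LYP-D3(BJ)/def2-SVP to B3LYP-D3(BJ)/def2-TZVP the reaction energy of the methyl member shifts by +1.7 kcal/mol, the one of the cyclobutyl member by +2.0 kcal/mol; the difference was +1.8 kcal/mol and becomes +2.1 kcal/mol: a change of 0.3 kcal/mol.

The count for this class covers 40 pairs built from 41 reactions: the median sizes are 2.2 kcal/mol for the shift of a reaction energy and 0.4 kcal/mol for the change of a difference; in eight pairs out of ten the change stays at 0.7 kcal/mol or less; a lower member is named at B3LYP-D3(BJ)/def2-SVP in 29 pairs; at B3LYP-D3(BJ)/def2-TZVP that member stays lower in 28, gives way in none, and the call is too close in 1; the pairs counted for the class include this pair.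

Given a further pair from this class, take the difference as it stands at B3LYP-D3(BJ)/def2-SVP and use that value at B3LYP-D3(BJ)/def2-TZVP: eight pairs out of ten stay within 0.7 kcal/mol; the ranking is kept in 28 of 29 ranked pairs; one reaction energy alone shifts by 2.2 kcal/mol in the median, at least double the 0.4 kcal/mol of a difference; whether either level is right in itself, these counts do not say.

The rule, applied to this pair, misses by 0.3 kcal/mol, within the 0.7 kcal/mol allowed; the methyl member stays the lower member, at B3LYP-D3(BJ)/def2-SVP and at B3LYP-D3(BJ)/def2-TZVP.

How often such an estimate holds was counted on some computed cases of the class; for further cases it may hold less often.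

B3LYP-D3(BJ)/def2-TZVP puts the reaction energies too high: on the same geometries ωB97M-V/def2-TZVP gives -52.3 kcal/mol for the methyl member and -51.0 kcal/mol for the cyclobutyl member.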